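In `CO[c:8]1[cH:4][cH:1]o[cH:9]1` the methoxy group sits on C8, which is bonded to C9 and C4. C9 and C1 are the two ring carbons bonded to the ring oxygen, and C4 stands between C1 and C8. In `Fc1c(F)c(F)c(C[CH:3]=[O:5])c(F)c1F` the aldehyde carbon C3 holds the double bond to O5 and a methylene group, and that methylene group joins it to the pentafluorophenyl ring.

The two molecules can join across C1 and C9 in two ways. In the meta pairing, C9-C3 forms and C1-O5 forms; in the para pairing, C1-C3 forms and C9-O5 forms. Each pairing comes in an endo and an exo form, with the same bonds made in both. The exo meta product is `CO[C:8]1=[CH:4][C@@H:1]2O[C@H:9]1[C@@H:3](Cc1c(F)c(F)c(F)c(F)c1F)[O:5]2` and the endo meta product is `CO[C:8]1=[CH:4][C@@H:1]2[O:5][C@H:3](Cc3c(F)c(F)c(F)c(F)c3F)[C@H:9]1O2`; the endo para product is `CO[C:8]1=[CH:4][C@H:1]2O[C@@H:9]1[O:5][C@H:3]2Cc1c(F)c(F)c(F)c(F)c1F` and the exo para product is `CO[C:8]1=[CH:4][C@@H:1]2O[C@H:9]1[O:5][C@H:3]2Cc1c(F)c(F)c(F)c(F)c1F`. In all four, C3-O5 drops to a single bond and C8-C4 rises to a double bond. At each transition state the reacting atoms form a ring of six atoms.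

Three questions stand open. How far has each new bond come at the transition state? What barrier does each path have? And do the pairing and the endo or exo form each bear on that barrier?

For the first question, the charges are IAO charges and the bond orders are of Wiberg's kind, in the IAO basis, at B3LYP-D3(BJ)/def2-SVP. In the meta pairing, C9-C3 has made 67% of its change in bond order at the transition state of the exo meta path, and C1-O5 has made 35% of its change in bond order. On the endo side of this pairing, C9-C3 has made 65% of its change in bond order at the transition state of the endo meta path, and C1-O5 has made 36% of its change in bond order. Turning to the para pairing, where C3 meets C1 and O5 meets C9, C1-C3 has made 65% of its change in bond order at the transition state of the endo para path, and C9-O5 has made 40% of its change in bond order. On the exo side of the para pairing, C1-C3 has made 65% of its change in bond order at the transition state of the exo para path, and C9-O5 has made 39% of its change in bond order.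

Now the barriers, all counted from the same two molecules. Unless the sentence names something else, read every energy as electronic energy at ωB97M-V/def2-TZVP on geometries from B3LYP-D3(BJ)/def2-SVP in the gas phase and every barrier as measured from the separated molecules. In the calculation, in rising order of the barrier in electronic energy above the separated molecules at ωB97M-V/def2-TZVP//B3LYP-D3(BJ)/def2-SVP in the gas phase: the exo meta path, 17.0 kcal/mol, and the endo meta path, 17.6 kcal/mol, about the same; the endo para path, 22.6 kcal/mol, and the exo para path, 22.7 kcal/mol, about the same. Within the meta pairing, the barrier in electronic energy above the separated molecules at ωB97M-V/def2-TZVP//B3LYP-D3(BJ)/def2-SVP in the gas phase of the endo meta path and that of the exo meta path lie 0.6 kcal/mol apart, which counts as about the same. The exo meta path and the endo meta path lie too close to name a winner. Across the two pairings, the barrier in electronic energy above the separated molecules at ωB97M-V/def2-TZVP//B3LYP-D3(BJ)/def2-SVP in the gas phase of the exo meta path lies 5.6 kcal/mol below that of the endo para path. Between the two exo paths, the barrier in electronic energy above the separated molecules at ωB97M-V/def2-TZVP//B3LYP-D3(BJ)/def2-SVP in the gas phase of the exo para path lies 5.7 kcal/mol above that of the exo meta path. Over the series, the calculation gives a range of 5.7 kcal/mol between the lowest and the highest value of the barrier in electronic energy above the separated molecules at ωB97M-V/def2-TZVP//B3LYP-D3(BJ)/def2-SVP in the gas phase in the series.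

What sets the transition states apart? Which new bond has come further on each path? C9-C3 is further along than C1-O5 at the transition state of the exo meta path, and C9-C3 is further along than C1-O5 at the transition state of the endo meta path. C1-C3 is further along than C9-O5 at the transition state of the endo para path, and at the transition state of the exo para path, C9-O5 is less advanced than C1-C3. As for the place of the saddle point along the path, the transition state is central in all four paths.

Where does the charge stand on the two ring carbons that take up the new bonds? In the meta pairing the optimised structure has a charge of 0.18 e on C1 at the transition state of the exo meta path beside a charge of 0.01 e on C9. In the para pairing the same two atoms carry a charge of 0.04 e on C1 at the transition state of the endo para path and a charge of 0.14 e on C9.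

And the energies of the four products against the starting molecules? In rising order of the reaction energy in electronic energy between the separate, relaxed molecules of the two sides at ωB97M-V/def2-TZVP//B3LYP-D3(BJ)/def2-SVP in the gas phase: the exo meta path, -6.3 kcal/mol, and the endo meta path, -6.0 kcal/mol, and the exo para path, -5.8 kcal/mol, and the endo para path, -5.3 kcal/mol, about the same.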